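In `C/[N:2]=[N+:4](\C)[N-:5]C(=O)C(F)(F)F.C=CC[CH:1]=[CH2:6]>>C=CC[C@H:1]1[N:5](C(=O)C(F)(F)F)[N:4](C)[N:2](C)[CH2:6]1`, N2-C6 and N5-C1 have to be made, N2-N4 drops to a single bond, and C6-C1 drops to a single bond.

The step drawn here, read from left to right, is a 1,3-dipolar cycloaddition of an azimine to an alkene.

What does the azimine carry at its reacting atoms? The azimine is `C/[N:2]=[N+:4](\C)[N-:5]C(=O)C(F)(F)F`, a chain of three nitrogens, N2, N4 and N5. N2 bears a methyl group and stands in a double bond to N4. N4, the middle atom, bears a second methyl group and the formal positive charge. N5 bears the formal negative charge and a trifluoroacetyl group, attached through its carbonyl carbon.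

What does the alkene carry? The alkene is `C=CC[CH:1]=[CH2:6]`, with two double bonds on a chain of five carbons. The labelled double bond joins C1 to C6. C6 is a methylene end, and C1 bears one hydrogen and the allyl group.

Which ends meet? N2 bonds to the methylene end C6, and N5 bonds to C1, the carbon with the allyl group. At the saddle point the reacting atoms form a ring of five atoms, and this transition state is the exo one, with allyl as the reference group.

What is new in the product? In `C=CC[C@H:1]1[N:5](C(=O)C(F)(F)F)[N:4](C)[N:2](C)[CH2:6]1`, a new ring joins N2, N4, N5, C1 and C6, and the formal charges are gone. N2 now bears a methyl group, N4 and C6. N5 bears the trifluoroacetyl group, N4 and C1. C1 is a stereocentre as drawn, with the allyl group and one hydrogen.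

Measured from the separated molecules, the two barriers share one level, B3LYP-D3(BJ)/def2-SVP in the gas phase, which also gave geometries and harmonic frequencies; in this class two molecules meet at the saddle point. Zero-point energy is what a molecule's vibrations keep at absolute zero; a barrier takes in its change from starting point to saddle point. For this step the calculation gives 4.1 kcal/mol in electronic energy and 5.5 kcal/mol with zero-point energy: its correction is +1.4 kcal/mol. 198 steps counted for the class: a median correction of +1.6 kcal/mol, four in five between +1.2 kcal/mol and +2.0 kcal/mol; this step's correction lies inside that range. A margin of 0.4 kcal/mol around the electronic barrier plus 1.6 kcal/mol took in at least four in five of these steps: keep it for a further step. Applied here the rule yields 5.7 kcal/mol, the calculation 5.5 kcal/mol; that leaves 0.2 kcal/mol, which is inside the margin. With the geometries unchanged, a better level, ωB97M-V/def2-TZVP, gives this step an electronic barrier of 12.5 kcal/mol.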